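`C=[N:8][CH:2](C)[CH:3](N)[O:4]C`

The bonds in question are C3-N8, C2-O4, C3-O4 and C2-N8, as the drawing shows: `C=[N:8][CH:2](C)[CH:3](N)[O:4]C>>C=[N:8][CH:3](N)[CH:2](C)[O:4]C`. A class here gathers steps in which the same bonds change; in this step a carbon-nitrogen bond forms, a carbon-oxygen bond forms, a carbon-nitrogen bond breaks and a carbon-oxygen bond breaks; its fellow members are steps that start from one molecule, from two public data sets, recomputed here. For the class it counts which bonds change and which of them share an atom, nothing else in the molecule; no member has more than 10 non-hydrogen atoms.

The reactant is an open-chain imine. A methylene end is double-bonded to N8, and N8 has a single bond to C2. C2 carries a methyl group and one hydrogen, and its neighbour C3 carries an amino group, one hydrogen and O4. O4 is an ether oxygen that also holds a methyl group. C3 starts out with a nitrogen and an oxygen on the one carbon, while C2 starts out with N8 as its only such atom. Both C2 and C3 carry four different groups, and the drawing gives no stereochemistry. Two bonds form, C3-N8 and C2-O4, and two break, C3-O4 and C2-N8. N8 and O4 trade carbons. Reactant and product are isomers: one molecule goes in, one comes out, and nothing is lost or picked up. At the saddle point the reacting atoms C2, C3, O4 and N8 form a ring of four atoms. The product is again an open-chain imine: C3 now bears N8 beside its amino group, and C2 now bears O4 beside its methyl group.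

Both barriers are electronic energies in the gas phase, counted from the minimum at the reactant end of the path, on geometries from B3LYP-D3(BJ)/def2-SVP. 77.2 kcal/mol at B3LYP-D3(BJ)/def2-SVP, 84.3 kcal/mol at ωB97M-V/def2-TZVP: this step's barrier moves by +7.1 kcal/mol between the two. Its class, 107 steps computed alike, has a median of +1.4 kcal/mol for that change, with eight of ten from -1.9 kcal/mol to +6.9 kcal/mol: this step lies over the upper end of that span. A median move of +1.4 kcal/mol is less than the scatter around it: the allowance counts for more than the median; what carries over to a next step computed alike is the barrier at B3LYP-D3(BJ)/def2-SVP plus the class's median, with an allowance of 5.5 kcal/mol, as an estimate of the barrier at ωB97M-V/def2-TZVP: it held in eight of ten or more of these steps. Left as it stands, this step's 77.2 kcal/mol at B3LYP-D3(BJ)/def2-SVP lies 7.1 kcal/mol from its barrier at ωB97M-V/def2-TZVP; the class's median added gives a sum of 78.6 kcal/mol, 5.7 kcal/mol away: outside the allowance. This step belongs to the 107 steps counted.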